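`O=[C:1]1[CH:5]=[C:9](c2ccncc2)[C@@H:8]1Cl`

Start with what sits on the ring. The starting material is a four-membered carbon ring with a ketone built into it. C1 is the carbonyl carbon and carries the oxygen. On one side of it stands C5, a ring carbon with a single hydrogen and no other group. C5 is doubly bonded to C9, and C9 carries a six-membered ring with one nitrogen in it, joined through the carbon opposite that nitrogen. C8 closes the ring back to C1; it bears a chlorine and a hydrogen and is the one stereocentre in the molecule. So the chlorine and the nitrogen ring stand on neighbouring ring carbons, and the carbonyl carbon has the chlorine-bearing carbon as a direct neighbour.

The reaction as drawn is `O=[C:1]1[CH:5]=[C:9](c2ccncc2)[C@@H:8]1Cl>>O=[C:1]=[CH:5]/[C:9](c1ccncc1)=[CH:8]\Cl`. One molecule goes in and one comes out, with the same atoms: nothing is added and nothing leaves. Read from left to right, the ring is gone. C1-C8 breaks, and that one cut turns the ring into an open chain. C1 keeps its oxygen, and C1-C5 rises to a double bond, so the end of the chain is a ketene. C5-C9 drops to a single bond, and C9-C8 rises to a double bond, so the chlorine now sits on an alkene carbon next to the carbon with the nitrogen ring. As drawn, the chlorine on C8 in the product stands cis to C5. Both groups stay on the carbons they started on. How high is the pass from the ring to the open chain?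

Each number in a solvent rests on single points at the gas-phase geometries, in electronic energy at B3LYP-D3(BJ)/def2-SVP, and is set against the gas phase; the barrier is counted from the minimum at the reactant end of the path; up to 0.5 kcal/mol counts as about the same. The path joins the ring ketone `O=[C:1]1[CH:5]=[C:9](c2ccncc2)[C@@H:8]1Cl` to the ketene `O=[C:1]=[CH:5]/[C:9](=[CH:8]\Cl)c1ccncc1`. The calculation gives this ring opening a barrier of 32.4 kcal/mol in the gas phase. The conductor-like model raises the barrier by 1.8 kcal/mol in acetonitrile and raises it by 1.0 kcal/mol in toluene. SMD raises the barrier by 2.2 kcal/mol in acetonitrile and raises it by 1.4 kcal/mol in toluene. Which of the two continuum models is used, the conductor-like one or SMD, moves the barrier by no more than 0.5 kcal/mol for either solvent. Charges are IAO charges. The labelled atoms are the carbonyl carbon C1, the ring carbon C5 beside it, the carbon C9 that bears the nitrogen ring and the chlorine-bearing carbon C8: C1-C8 breaks, C1-C5 rises to a double bond, C9-C8 rises to a double bond and C5-C9 drops to a single bond. At the transition state the labelled atoms bear 0.25 e more charge, signs aside, than at the reactant end of the path. In every 100 steps computed alike whose labelled atoms bear over 0.10 e more charge, signs aside, at the transition state, acetonitrile in the conductor-like model lowers the barrier in 64, raises it in 15 and leaves it about the same in 21: this step belongs to the 15 with the higher barrier; in SMD acetonitrile raises this step's barrier.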